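Which bonds have to be made and broken in `c1cc([C:8]2(c3ccncc3)[N:2]=[N:3][CH2:7][S:4]2)ccn1>>c1cc([C-:8](c2ccncc2)[S+:4]=[CH2:7])ccn1.[N:2]#[N:3]`, and what stands on each side of the arrow?

As drawn, from left to right, this step is a loss of dinitrogen from a 2,5-dihydro-1,3,4-thiadiazole to a reactive thiocarbonyl ylide, which goes on to a thiirane in the Barton-Kellogg olefination.

The bonds to break are C7-N3 and N2-C8, and the product side holds no bond between a new pair of atoms. The reactant `c1cc([C:8]2(c3ccncc3)[N:2]=[N:3][CH2:7][S:4]2)ccn1` contains a five-membered ring: C8 is bonded to N2, N2 doubly to N3, N3 to C7, C7 to S4, and S4 back to C8. C7 is a methylene carbon, with two hydrogens. C8 carries no hydrogen; beyond N2 and S4 it bears two pyridine rings, each attached through the ring carbon opposite the pyridine nitrogen.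

Breaking both bonds opens the five-membered ring and releases N2 and N3 as dinitrogen, `[N:2]#[N:3]`. N3-N2 rises to a triple bond, and each of these two nitrogens has the other as its sole partner. The second product, `[CH2:7]=[S+:4][C-:8](c1ccncc1)c1ccncc1`, is open-chain, with S4 between C7 and C8. C7-S4 rises to a double bond, which leaves C7 with S4 and its two hydrogens as neighbours. S4 carries a formal positive charge. C8, now bonded to three atoms, S4 and one carbon of each pyridine ring, carries a formal negative charge. These two formal charges cancel, and each side of the arrow is neutral overall.

The comparison is of electronic energies in the gas phase; by reaction energy is meant the difference between the separate, relaxed molecules of the two sides; one set of geometries, optimised at B3LYP-D3(BJ)/def2-SVP, serves both levels.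

From B3LYP-D3(BJ)/def2-SVP to B3LYP-D3(BJ)/def2-TZVP this step's reaction energy goes from 1.7 kcal/mol to -8.0 kcal/mol; that is a shift of -9.7 kcal/mol; the two levels give the reaction energy opposite signs.

In this class, with 31 steps counted, the median shift is -9.8 kcal/mol and eight of ten fall between -10.9 kcal/mol and -8.9 kcal/mol; this step, one of those counted, lies inside that span.

Given a further step of the class, the class's rule gives its reaction energy at B3LYP-D3(BJ)/def2-TZVP as the one at B3LYP-D3(BJ)/def2-SVP less 9.8 kcal/mol, give or take 1.1 kcal/mol, as far as that span reaches from the median; what the margin covers is the shift's spread among the counted steps, not the error of either level.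

This step by the rule: 1.7 kcal/mol less 9.8 kcal/mol comes to -8.1 kcal/mol, where B3LYP-D3(BJ)/def2-TZVP gives -8.0 kcal/mol; the difference, 0.1 kcal/mol, is inside the margin.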